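`CN(C)[C:9](=[S:5])[O:1][CH2:2]/[CH:4]=[CH:6]/c1ccncc1`

Two bonds carry this step: S5-C6 has to form and O1-C2 has to break. The reaction as drawn is `CN(C)[C:9](=[S:5])[O:1][CH2:2]/[CH:4]=[CH:6]/c1ccncc1>>CN(C)[C:9]([S:5][C@H:6](c1ccncc1)[CH:4]=[CH2:2])=[O:1]`. As drawn, from left to right, this step is a [3,3] rearrangement of an O-allylic thiono compound to the S-allylic thiolo compound, drawn as one step.

Read the left side atom by atom. C9 carries the dimethylamino group, a double bond to S5 and a single bond to O1. O1 is bonded to the methylene carbon C2, C2 is joined to C4, and C4 is double-bonded to C6, which carries the pyridine ring. On the right side, S5 is bonded to C6, and C6 carries the pyridine ring, a hydrogen and a vinyl group made of C4 and C2. C9 now has its double bond to O1 and its single bond to S5. The sulfur ends up on the ring-bearing carbon, and the oxygen has left the other end of the three-carbon chain. C9-O1 rises to a double bond, S5-C9 drops to a single bond, C2-C4 rises to a double bond and C4-C6 drops to a single bond.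

Now to the calculation: unless the sentence names something else, read every energy as electronic energy at B3LYP-D3(BJ)/def2-SVP in the gas phase and every barrier as measured from the minimum at the reactant end of the path. The bond orders are of Wiberg's kind, in the IAO basis.

The atoms to watch along the path are S5, C6, O1 and C2. At 25% of the stretch of the path in which the bonds change, the electronic energy at B3LYP-D3(BJ)/def2-SVP in the gas phase is 26.8 kcal/mol above the minimum at the reactant end of the path, with S5-C6 at 2.66 Å (bond order 0.21), O1-C2 at 1.85 Å (0.50).

Where does the transition state lie? The transition state is reached at 31% of the stretch of the path in which the bonds change. The calculation has the reacting atoms there in a ring of six atoms, a chair.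

How far have the bond changes come at that point? Judged by how far the bond changes have come at the transition state, 42% on average (under 40% early, over 60% late), the transition state is central; the per cent of the stretch says where it lies on the way, which is another measure. Which of the two bonds has come further there? At the transition state, O1-C2 is further along than S5-C6.

How high is the climb to it? The climb comes out as a 27.2 kcal/mol barrier at B3LYP-D3(BJ)/def2-SVP in the gas phase, in electronic energy, above the minimum at the reactant end of the path. Beside it stands a 33.2 kcal/mol barrier at ωB97M-V/def2-TZVP//B3LYP-D3(BJ)/def2-SVP in the gas phase, in electronic energy, above the minimum at the reactant end of the path.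

The path runs in one stage. Do O1-C2 and S5-C6 change together or one after the other? Along the path O1-C2 changes before S5-C6. At what point has each of them made half of its change? O1-C2 has made half of its change by 28% of the stretch of the path in which the bonds change, and S5-C6 has made half of its change by 49% of that stretch.

The same two bonds are the ones to read on the other side of the transition state, S5-C6 and O1-C2. At 77% of the stretch of the path in which the bonds change, the electronic energy at B3LYP-D3(BJ)/def2-SVP in the gas phase is 16.2 kcal/mol above the minimum at the reactant end of the path, with S5-C6 at 2.21 Å (bond order 0.72), O1-C2 at 2.44 Å (0.05). From the point at 77% of that stretch the energy has 22.2 kcal/mol yet to fall to the minimum at the product end of the path. The whole step comes out with a -6.0 kcal/mol reaction energy at B3LYP-D3(BJ)/def2-SVP in the gas phase, in electronic energy, between the minima at the two ends of the path.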